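`[CH2:9]=[CH2:4].CC(N)(O)[CH:2](O)[OH:5]`

The ring of six reacting atoms at the saddle point, C4, C9, H5, O5, C2 and H2, belongs to this reaction: `[CH2:9]=[CH2:4].CC(N)(O)[CH:2](O)[OH:5]>>[CH3:9][CH3:4].CC(N)(O)[C:2](O)=[O:5]`.

On the left stand ethene, with its double bond C4-C9, and a second molecule whose carbon C2 carries the hydrogen H2, the hydroxyl group of O5 and a further hydroxyl group. The neighbour of C2 is a carbon with a methyl group, an amino group and a hydroxyl group of its own; these groups lie outside the reacting atoms. Two hydrogens have to change partners. H2 leaves C2 and H5 leaves O5, so C2-H2 and O5-H5 break, while C4-H2 and C9-H5 form. C2-O5 rises to a double bond, and C4-C9 drops to a single bond. On the right stand ethane and a molecule in which C2 bears the double-bonded oxygen O5 beside its other hydroxyl group.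

In the calculation, the saddle point and the minima on both sides were optimised at B3LYP-D3(BJ)/def2-SVP, and each other level named below is a single point on those geometries. Three questions are open. How high does the barrier stand at each level? What reaction energy does each level assign to the step? How far does each barrier lie from the one at the level of the geometry?

For what comes next, unless something else is named, an energy here is an electronic energy at B3LYP-D3(BJ)/def2-SVP in the gas phase, and a barrier is counted from the separated molecules. For the step itself the calculation finds a barrier of 27.9 kcal/mol in electronic energy above the separated molecules at B3LYP-D3(BJ)/def2-SVP in the gas phase. A single point on the same structures yields a barrier of 32.3 kcal/mol in electronic energy above the separated molecules at B3LYP/def2-SVP//B3LYP-D3(BJ)/def2-SVP in the gas phase. The next single point returns a barrier of 36.8 kcal/mol in electronic energy above the separated molecules at M06-2X/def2-TZVP//B3LYP-D3(BJ)/def2-SVP in the gas phase. The series closes with a barrier of 36.5 kcal/mol in electronic energy above the separated molecules at ωB97M-V/def2-TZVP//B3LYP-D3(BJ)/def2-SVP in the gas phase.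

Now the reaction energies, taken in the same order of levels. The step has a reaction energy in electronic energy between the separate, relaxed molecules of the two sides at B3LYP-D3(BJ)/def2-SVP in the gas phase that comes to -28.5 kcal/mol. The first single point assigns it a reaction energy in electronic energy between the separate, relaxed molecules of the two sides at B3LYP/def2-SVP//B3LYP-D3(BJ)/def2-SVP in the gas phase that comes to -29.5 kcal/mol. Next stands a reaction energy in electronic energy between the separate, relaxed molecules of the two sides at M06-2X/def2-TZVP//B3LYP-D3(BJ)/def2-SVP in the gas phase that comes to -24.2 kcal/mol. The last value in the series is a reaction energy in electronic energy between the separate, relaxed molecules of the two sides at ωB97M-V/def2-TZVP//B3LYP-D3(BJ)/def2-SVP in the gas phase that comes to -26.2 kcal/mol.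

What separates these barriers from the one at the level of the geometry? Start with the dispersion term, a part of that level: at B3LYP-D3(BJ)/def2-SVP, in electronic energy, the D3(BJ) dispersion term lowers the barrier, counted from the separated molecules, by 4.4 kcal/mol. For the second of the single points, going from B3LYP-D3(BJ)/def2-SVP to M06-2X/def2-TZVP//B3LYP-D3(BJ)/def2-SVP, in electronic energy in the gas phase, raises the barrier, counted from the separated molecules, by 8.9 kcal/mol. For the third, going from B3LYP-D3(BJ)/def2-SVP to ωB97M-V/def2-TZVP//B3LYP-D3(BJ)/def2-SVP, in electronic energy in the gas phase, raises the barrier, counted from the separated molecules, by 8.6 kcal/mol.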